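`C=[C:1](N)[C:7](=O)[N:8]=[C:9](C)[CH3:4]`

"How does this molecule come apart into two fragments, and how high is the climb on the way there?"

Let us take it slowly and start with what the drawing shows. C1 carries an amino group and a methylene end joined to it by a double bond. C1 is also joined by a single bond to C7. C7 carries a carbonyl oxygen and is bonded to N8. N8 is doubly bonded to C9, and C9 bears two methyl groups. One of these methyl groups is C4, and H4 is one of its hydrogens.

With those neighbours in mind, here is the reaction as drawn, with the reacting atoms labelled: `C=[C:1](N)[C:7](=O)[N:8]=[C:9](C)[CH3:4]>>C[C:9]([N:8]=[C:7]=O)=[CH2:4].C=[CH:1]N`.

Now compare the two sides. On the right, C7 is doubly bonded to both N8 and its oxygen, and C9 carries a methyl group and is doubly bonded to C4. The other fragment keeps the amino group and the methylene end on C1, and the former H4 now sits on C1 as well. So C1-H4 forms, while C4-H4 and C7-C1 break. C4-C9 rises to a double bond, C9-N8 drops to a single bond, and C7-N8 rises to a double bond. The reacting atoms C1, C7, N8, C9, C4 and H4 make up a ring of six atoms at the transition state.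

Before any number, consider what a forecaster expected from these structures alone. The forecaster reasoned that a strong carbon-carbon single bond had to go and that the hydrogen would come from a methyl position that it mistook for unactivated, though C4 is in fact activated by the neighbouring C9-N8 double bond. It inferred the height of the barrier from those two costs. The forecaster thought C1 would be a reasonable acceptor for the arriving hydrogen. It thought N8 could absorb electron density as that hydrogen left C4. The forecaster argued that C7-C1 would weaken substantially only once the cumulated system at C7 and N8 was set up. It concluded that C4-H4 would change before C7-C1. The forecaster judged that both events would be partly done at a central transition state. It expected a path of one stage with no discrete intermediate.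

Keep those ideas in mind while we walk along the path. Two conventions come in here. Barriers are counted from the minimum at the reactant end of the path; unless something else is named they are given in electronic energy, in the gas phase, at B3LYP-D3(BJ)/def2-SVP. Charges are IAO charges and bond orders are Wiberg bond orders in the IAO basis.

The bonds to watch are C1-H4, C4-H4 and C7-C1. 2% into the stretch of the path in which the bonds change, the electronic energy at B3LYP-D3(BJ)/def2-SVP in the gas phase stands at 20.1 kcal/mol above the minimum at the reactant end of the path; C1-H4 is 2.08 Å long (bond order 0.02), C4-H4 is 1.10 Å long (0.90), C7-C1 is 1.62 Å long (0.89).

How high is the top of the climb? Here the calculation finds a 61.3 kcal/mol barrier in electronic energy above the minimum at the reactant end of the path at B3LYP-D3(BJ)/def2-SVP in the gas phase. Beside it stands a 67.5 kcal/mol barrier in electronic energy above the minimum at the reactant end of the path at ωB97M-V/def2-TZVP//B3LYP-D3(BJ)/def2-SVP in the gas phase. The blind forecast of 47.0 kcal/mol for the barrier in electronic energy above the minimum at the reactant end of the path at B3LYP-D3(BJ)/def2-SVP in the gas phase came out 14.3 kcal/mol too low.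

Where on the path does this saddle point lie? The transition state lies at 46% of the stretch of the path in which the bonds change. The blind forecast that the transition state would be central holds: judged by how far the bond changes have come, the transition state is central.

Now take the three bonds one at a time. C4-H4 is half changed at 41% of the stretch of the path in which the bonds change, C1-H4 is half changed at 44% of that stretch, and C7-C1 is half changed at 45% of that stretch.

Do they change one after the other? The blind forecast that C4-H4 would change before C7-C1 along the path stays open: the calculation does not settle it.

On the number of stages, the forecast that the path would run in one stage holds: the path has a single stage.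

Now go on to the far side of the saddle point and take the same three bonds again. 99% into the stretch of the path in which the bonds change, the electronic energy at B3LYP-D3(BJ)/def2-SVP in the gas phase stands at 33.3 kcal/mol above the minimum at the reactant end of the path; C1-H4 is 1.08 Å long (bond order 0.88), C4-H4 is 1.95 Å long (0.04), C7-C1 is 2.42 Å long (0.05).

At 99% of that stretch the path is not yet at its end: the energy there lies 20.2 kcal/mol above the minimum at the product end of the path. The whole step comes with a reaction energy of 13.1 kcal/mol in electronic energy between the minima at the two ends of the path at B3LYP-D3(BJ)/def2-SVP in the gas phase.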